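Two bonds change at the metal in this step, drawn here from start to end: `[Pd+:5]<-1(<-[P:1](C)(C)CCC[P:2]1(C)C)[CH2:3][CH2:6]c1c(ccc(c1)NC([C@H]1CCCc2c1cccc2)=O)F>>[PdH+:5]<-1<-2(<-[P:2](C)(C)CCC[P:1]1(C)C)<-[CH:6](=[CH2:3]2)c1c(F)ccc(NC([C@@H]2c3c(CCC2)cccc3)=O)c1`. As drawn, Pd5-H6 forms, and C6-H6 breaks; C6 joins Pd5 as part of the bound alkene. What happens here is the loss of a beta hydrogen from a cationic palladium alkyl to the metal. Pd5 sits inside a six-membered chelate ring closed through P1 and P2, and the alkyl chain leaves the metal at C3 and continues to C6. C6 carries a benzene ring with a fluorine on the neighbouring ring carbon, and further round that ring an amide nitrogen leads through its carbonyl to a stereocentre of a tetrahydronaphthalene unit. The source of energies and geometries is the neural network potential OrbMol v2. The ligands of Pd5 at the start include bis(dimethylphosphino)propane, and the alkyl bonded through C3 completes the set. The drawing omits it, but at the start H6 and C6 are already held by Pd5, an agostic contact. The whole carries one positive charge, and no counterion was included. At the start C3 stands across Pd5 from P1, at the end the former H6 from P2; rearranged forms were not computed.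

The blind forecaster saw the kind of step, the drawing and a short note on the start, and no number. The forecaster reasoned that the cationic palladium was electron-poor and held by a flexible chelate of strongly donating phosphines, and that the starting minimum already lay far along the path, with H6 drawn toward the metal and C6-H6 weakened, so that a small rotation and slide would suffice and the barrier would be low. The forecaster also noted that C6 was benzylic and that the new alkene between C3 and C6 would gain conjugation with the fluoroaryl ring, both favouring elimination, while the fluorine added only a small twist and the remote amide stayed a spectator. Against this, the forecaster weighed a product with hydride opposite a phosphine, two strong donors that destabilised each other, a styrene-type alkene that held the metal only modestly, and a strong Pd5-C3 bond retained in the agostic alkyl. These reasons led the forecaster to place the hydride-alkene complex slightly uphill, with a saddle only a little above it, and to call the transition state late and product-like. On that picture, Pd5-H6 would sit just beyond a true hydride distance and C6-H6 would be largely broken.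

The calculation then gave its own account of the same step. OrbMol v2 imitates ωB97M-V/def2-TZVPD; a small network taught at that level on similar steps corrected the electronic energies. Electronic energies hold no zero-point energy, and a hydrogen moves in this step. Numbers mean gas-phase electronic energy, measured from the starting minimum. The step costs a climb of 4.5 kcal/mol to the saddle point. The barrier belongs to one initial conformer. For the barrier the guess stood at 5.0 kcal/mol, 0.5 kcal/mol too high. The end lies 1.1 kcal/mol above the start. For end minus start the guess came to 3.0 kcal/mol, 1.9 kcal/mol too high.

The geometry offers the second test of the forecast, beginning with the transferring hydrogen. At the saddle point Pd5-H6 is 1.60 Å, in the product form 1.57 Å. The forecast of 1.63 Å for Pd5-H6 at the saddle point proved 0.03 Å too long. In the reactant form C6-H6 is 1.18 Å, at the saddle point 1.67 Å. The guess for C6-H6 at the saddle point, 1.48 Å, turned out 0.19 Å too short. The remaining contacts around the metal and along the chain complete the picture. In the reactant form Pd5-C6 is 2.34 Å, at the saddle point 2.27 Å. In the reactant form Pd5-C3 is 2.03 Å, at the transition state 2.14 Å, in the product form 2.31 Å. C3-C6 is 1.50 Å in the reactant form, 1.41 Å at the transition state and 1.36 Å in the product form. Pd5-P2 moves from 2.24 Å through 2.32 Å in the transition structure to 2.36 Å, and in the reactant form Pd5-P1 is 2.35 Å, at the saddle point 2.29 Å, in the product form 2.24 Å.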